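`CC(C)Cc1cc[n:8]cc1.[CH2:4]1[O:2][O:5]1`

The reacting nitrogen N8 of the pyridine ring `CC(C)Cc1ccncc1` bears no substituent, each ring carbon next to it bears one hydrogen, and an isobutyl group stands on the ring carbon opposite it. The partner `[CH2:4]1[O:2][O:5]1` is a three-membered ring of one carbon and two oxygens. In that ring, O2 and O5 are bonded to each other and each is bonded to C4, which bears two hydrogens. The step as drawn is `CC(C)Cc1cc[n:8]cc1.[CH2:4]1[O:2][O:5]1>>CC(C)Cc1cc[n+:8]([O-:2])cc1.[CH2:4]=[O:5]`. As drawn, from left to right, this step is an oxidation of a pyridine at nitrogen to its N-oxide by a dioxirane.

On the right stand the N-oxide `CC(C)Cc1cc[n+:8]([O-:2])cc1` and formaldehyde `[CH2:4]=[O:5]`. One new bond appears: N8-O2 forms. Two bonds of the partner's ring are gone: O2-O5 breaks and O2-C4 breaks. O2 passes from its two ring partners to N8. On the product side, N8 has three bonded neighbours, its two ring carbons and O2, and it carries a formal positive charge. O2 is bonded to N8 alone and carries a formal negative charge. O5-C4, a single bond in the ring, rises to a double bond in formaldehyde, where O5 is bonded to C4 alone.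

The two levels differ in how the energy is computed, not in the structures: the geometries are those of B3LYP-D3(BJ)/def2-SVP; all energies are electronic energies in the gas phase; each reaction energy is taken between the separate, relaxed molecules of the two sides. This step's reaction energy reads -33.4 kcal/mol at B3LYP/def2-SVP and -34.1 kcal/mol at B3LYP-D3(BJ)/def2-SVP; that is a shift of -0.7 kcal/mol. Over 36 counted steps of this class, shifts run from -1.3 kcal/mol to -0.3 kcal/mol in eight cases of ten, with a median of -0.7 kcal/mol; among those counted, this step lies inside that span. Given a further step of the class, the estimate of the reaction energy at B3LYP-D3(BJ)/def2-SVP is the value at B3LYP/def2-SVP less 0.7 kcal/mol, allowing 0.6 kcal/mol, that span's farthest reach from its median; what the margin covers is the shift's spread among the counted steps, not the error of either level; a margin of more than half the median (0.6 kcal/mol on 0.7 kcal/mol) leaves the sign of the shift settled in eight cases of ten and its size open between -1.3 kcal/mol and -0.3 kcal/mol: what carries over is which way, not how far. Worked on this step, -33.4 kcal/mol less 0.7 kcal/mol makes -34.1 kcal/mol: the value at B3LYP-D3(BJ)/def2-SVP, to the tenth; without the median shift the two values lie 0.7 kcal/mol apart. With the geometries unchanged, a better level, ωB97M-V/def2-TZVP, gives this step a reaction energy of -26.9 kcal/mol.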